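Notes to self on the ring closure `Fc1c(F)c(F)c([C:5]([CH:2]=[C:9]=[O:3])=[O:8])c(F)c1F.C[C:7](C(F)(F)F)=[O:6]>>C[C@:7]1(C(F)(F)F)[O:8][C:5](c2c(F)c(F)c(F)c(F)c2F)=[CH:2][C:9](=[O:3])[O:6]1`. The forecaster saw the drawn structures, the list of changing bonds, the level and the medium. It saw no geometry, no energy and no bond order from the calculation.

What the drawings say is quickly told. Partner A is `[O:3]=[C:9]=[CH:2][C:5](=[O:8])c1c(F)c(F)c(F)c(F)c1F`, which bears C2, O3, C5, O8 and C9, and partner B is `C[C:7](=[O:6])C(F)(F)F`, which bears O6 and C7. The chain O8, C5, C2, C9 of partner A supplies four ring atoms and partner B supplies C7 and O6. The product `C[C@@:7]1(C(F)(F)F)[O:6][C:9](=[O:3])[CH:2]=[C:5](c2c(F)c(F)c(F)c(F)c2F)[O:8]1` contains a six-membered ring with two ring oxygens. O8-C7 forms and C9-O6 forms. C5 carries the pentafluorophenyl group. C7 carries a methyl group and the trifluoromethyl group, and it becomes a stereocentre in the product.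

Now the reasoning of the forecaster, kept short. The forecaster pictured one event in which both new bonds close unevenly. It reasoned that C9 is the most electrophilic site of the system, and it thought that the pentafluorophenyl group on C5 pulls further density out of the four-atom chain. The forecaster concluded that O6 would attack C9 readily and that C9-O6 would be the shorter of the two contacts at the saddle point. O8 was thought to be a middling nucleophile. The forecaster argued that in-plane lone pairs would let O8-C7 stay long at low cost, even though it judged C7 to be an unusually electrophilic ketone carbon. On the energy side, the forecaster reasoned that the trifluoromethyl group would make the oxygen lone pair of the ketone poorer at attacking, but it expected the electrophilic ketene carbon to keep the climb moderate. As for position, the forecaster expected a saddle point lying midway between the two ends of the path.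

On to the optimised saddle point, geometry before anything else. It is a proper first-order saddle point with a single imaginary frequency of 215i cm-1. For the contact between the acyl oxygen and the ketone carbon, the structure shows O8-C7 measuring 2.04 Å at the transition state. The forecast of 2.25 Å for O8-C7 came out 0.21 Å too long. The other new contact, at the ketene carbon, appears as C9-O6 measuring 2.01 Å. On that distance, the forecast of 1.80 Å for C9-O6 came out 0.21 Å too short. For reference, the finished ring has O8-C7 measuring 1.42 Å at the product end of the path and C9-O6 measuring 1.39 Å.

How far along are the bonds? One convention to fix for later reading: bond orders are Wiberg bond orders in the IAO basis, at B3LYP-D3(BJ)/def2-SVP. Bond by bond, O8-C7 has made 25% of its change in bond order at the transition state, and C9-O6 has made 26% of its change in bond order. The calculation also assigns a synchronicity of 0.99 at the transition state. Within the old framework of the two partners I note O8-C5 with a bond order of 1.54 at the transition state and C7-O6 with a bond order of 1.60. Regarding where the saddle point sits on the path, the blind forecast that the transition state would be central does not hold: the saddle point is early.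

Energies come next, and their convention needs stating once: energies are given in electronic energy at ωB97M-V/def2-TZVP//B3LYP-D3(BJ)/def2-SVP in the gas phase, unless something else is named, and a barrier is counted from the complex of the two partners. What does it cost to bend the two molecules? Here the electronic distortion energy of partner B at B3LYP-D3(BJ)/def2-SVP in the gas phase, 5.8 kcal/mol, is smaller than that of partner A, 12.9 kcal/mol. Against that stands an electronic interaction energy of -23.2 kcal/mol between the two distorted partners at the transition state at B3LYP-D3(BJ)/def2-SVP in the gas phase. The far end of the path is reached with a reaction energy of -22.2 kcal/mol in electronic energy between the minima at the two ends of the path at ωB97M-V/def2-TZVP//B3LYP-D3(BJ)/def2-SVP in the gas phase. Across the functionals tried, the barrier in electronic energy above the complex of the two partners in the gas phase, always with the saddle point and the minima on both sides as optimised at B3LYP-D3(BJ)/def2-SVP, comes to 6.3 kcal/mol at B3LYP-D3(BJ)/def2-SVP, 7.7 kcal/mol at B3LYP/6-31G(d), 8.3 kcal/mol at B3LYP-D3(BJ)/def2-TZVP, 11.1 kcal/mol at M06-2X/def2-TZVP and 9.7 kcal/mol at ωB97M-V/def2-TZVP. The blind forecast of 13.0 kcal/mol for the barrier in electronic energy above the complex of the two partners at ωB97M-V/def2-TZVP//B3LYP-D3(BJ)/def2-SVP in the gas phase came out 3.3 kcal/mol too high.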